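Start with the two molecules as drawn. In `CC(=O)[CH:6]=[N+:4]=[N-:7]` the carbon C6 bears a hydrogen and an acetyl group, and it is joined to N4, which carries the formal positive charge; N7, at the end of the chain, carries the formal negative charge. In `C[C:1](C1CC1)=[CH2:5]` the double bond runs between C1 and C5. C1 holds a methyl group and a cyclopropyl ring, while C5 is a plain methylene end.

Which bonds have to be made? The product `CC(=O)[C@H:6]1[N:4]=[N:7][C@:1](C)(C2CC2)[CH2:5]1` contains a five-membered ring built from C6, N4, N7, C1 and C5. Two bonds form: C6-C5 closes between the acetyl-bearing carbon and the methylene end, and N7-C1 closes between the terminal nitrogen and the carbon with the methyl and cyclopropyl groups. C5-C1 drops to a single bond, and C6-N4 drops to a single bond as well. The formal charges on the two nitrogen atoms are gone in the product, and both C6 and C1 have become stereocentres.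

What does the saddle point look like? In the optimised structure the reacting atoms form a ring of five atoms, and the acetyl carbonyl group is s-trans to the reacting C6-N4 double bond. This saddle point and the minima on both sides of it were optimised at B3LYP-D3(BJ)/def2-SVP in the gas phase; every other level enters as a single point on those geometries.

How high is the barrier, and how much does the answer depend on the level that is asked? A convention is needed before any energy is named: energies are given in electronic energy at B3LYP-D3(BJ)/def2-SVP in the gas phase, unless something else is named, and a barrier is counted from the separated molecules. For the geometry's own level the calculation finds a 15.4 kcal/mol barrier in electronic energy above the separated molecules at B3LYP-D3(BJ)/def2-SVP in the gas phase.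

What do the other three levels give for the same climb? The single point with the next name yields an 18.5 kcal/mol barrier in electronic energy above the separated molecules at M06-2X/6-311+G(d,p)//B3LYP-D3(BJ)/def2-SVP in the gas phase. After it comes a 17.3 kcal/mol barrier in electronic energy above the separated molecules at PBE0-D3(BJ)/def2-TZVP//B3LYP-D3(BJ)/def2-SVP in the gas phase. The remaining level returns a 19.4 kcal/mol barrier in electronic energy above the separated molecules at ωB97M-V/def2-TZVP//B3LYP-D3(BJ)/def2-SVP in the gas phase.

Where does the product lie in energy? At the geometry's own level the ring closure has a -28.9 kcal/mol reaction energy in electronic energy between the separate, relaxed molecules of the two sides at B3LYP-D3(BJ)/def2-SVP in the gas phase. The single points give a -33.7 kcal/mol reaction energy in electronic energy between the separate, relaxed molecules of the two sides at M06-2X/6-311+G(d,p)//B3LYP-D3(BJ)/def2-SVP in the gas phase, then a -32.4 kcal/mol reaction energy in electronic energy between the separate, relaxed molecules of the two sides at PBE0-D3(BJ)/def2-TZVP//B3LYP-D3(BJ)/def2-SVP in the gas phase. The computed value for the remaining one is a -34.5 kcal/mol reaction energy in electronic energy between the separate, relaxed molecules of the two sides at ωB97M-V/def2-TZVP//B3LYP-D3(BJ)/def2-SVP in the gas phase.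

How large is each shift of the barrier against the geometry's own level? In the same order of levels, going from B3LYP-D3(BJ)/def2-SVP to M06-2X/6-311+G(d,p)//B3LYP-D3(BJ)/def2-SVP, in electronic energy in the gas phase, raises the barrier, counted from the separated molecules, by 3.0 kcal/mol. Going from B3LYP-D3(BJ)/def2-SVP to PBE0-D3(BJ)/def2-TZVP//B3LYP-D3(BJ)/def2-SVP, in electronic energy in the gas phase, raises the barrier, counted from the separated molecules, by 1.8 kcal/mol. Going from B3LYP-D3(BJ)/def2-SVP to ωB97M-V/def2-TZVP//B3LYP-D3(BJ)/def2-SVP, in electronic energy in the gas phase, raises the barrier, counted from the separated molecules, by 3.9 kcal/mol.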